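Look at the groups on the reacting atoms as you read this reaction: `C[C:8]#[N+:7][CH2-:9].C[C:2](C)=[CH:4]C1OCCO1>>C[C:8]1=[N:7][CH2:9][C:2](C)(C)[C@@H:4]1C1OCCO1`. The step drawn here, read from left to right, is a 1,3-dipolar cycloaddition of a nitrile ylide to an alkene.

What sits along the ylide? You find a methyl group on C8, which is triply bonded to the positively charged N7, and N7 carries C9, a methylene end with the formal negative charge. And the alkene? C2 bears two methyl groups; C4, its partner in the double bond, bears one hydrogen and the acetal carbon of a five-membered ring with two oxygen atoms. Which bonds change? Two bonds form, C8-C4 and C9-C2, and C4-C2 drops to a single bond. What is new in the product? You now have a five-membered ring of C8, N7, C9, C2 and C4, with a carbon-nitrogen double bond between C8 and N7, and the formal charges are gone. C2 is now a quaternary carbon, and C4 is a stereocentre as drawn.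

Barriers from the separated molecules, in electronic energy, in the gas phase, on geometries optimised at B3LYP-D3(BJ)/def2-SVP. This step's barrier reads 12.9 kcal/mol at B3LYP/def2-SVP and 2.5 kcal/mol at B3LYP-D3(BJ)/def2-SVP, a move by -10.4 kcal/mol. The median move among 250 steps of its class computed alike is -7.2 kcal/mol; between -8.7 kcal/mol and -6.1 kcal/mol fall eight of ten moves: this step lies under the lower end of that span. What carries over to a next step computed alike is the barrier at B3LYP/def2-SVP plus the class's median, with an allowance of 1.5 kcal/mol, as an estimate of the barrier at B3LYP-D3(BJ)/def2-SVP: no fewer than eight of ten counted steps lay within the allowance. The bare distance between this step's two barriers is 10.4 kcal/mol; the median puts the sum at 5.7 kcal/mol, a distance of 3.2 kcal/mol: outside the allowance. This step is itself among the 250 steps counted.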